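What sits on the ring in `N#C[C@@H:7]1[C:3](=O)[CH:9]=[C:6]1Br>>N#C/[CH:7]=[C:6](/Br)[CH:9]=[C:3]=O`? The cyano group stands on C7, beside the carbonyl carbon C3, and the bromine stands on C6, which is joined to C7 and to C9. C9 carries one hydrogen, and C7 carries one hydrogen as well. The ring drawn on the left has four atoms. Which bonds have to change? C3-C7 breaks, C3-C9 rises to a double bond, C6-C7 rises to a double bond and C9-C6 drops to a single bond. The step drawn here, read from left to right, is an electrocyclic ring opening of a cyclobutenone to a vinylketene.

What could one say before any calculation? From the structures one would expect the cyano group to overlap with the breaking bond and to ease the transition state. The forecaster expected the bromine to have hardly any effect on the barrier. It reasoned that opening the ring should roughly pay for the lost sigma bond. It thought that the ketene and the acceptor groups would keep the product from being clearly favoured. The forecaster concluded that the product would lie above the reactant.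

What has to be pinned down before any height is quoted? To fix the terms, what follows is electronic energy at ωB97M-V/def2-TZVP on geometries from B3LYP-D3(BJ)/def2-SVP in the gas phase wherever nothing else is named, with each barrier counted from the reactant at its lowest located minimum. How high is the saddle point? The calculation arrives at a barrier in electronic energy above the reactant at its lowest located minimum at ωB97M-V/def2-TZVP//B3LYP-D3(BJ)/def2-SVP in the gas phase that comes to 22.7 kcal/mol. The blind forecast of 27.0 kcal/mol for the barrier in electronic energy above the reactant at its lowest located minimum at ωB97M-V/def2-TZVP//B3LYP-D3(BJ)/def2-SVP in the gas phase was 4.3 kcal/mol too high.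

Is that bare figure the one to trust? Zero-point energy is the energy of vibration that a molecule retains even at absolute zero. Once that term enters, the saddle point stands at a barrier in electronic energy with zero-point energy above the reactant at its lowest located minimum at ωB97M-V/def2-TZVP//B3LYP-D3(BJ)/def2-SVP in the gas phase that comes to 21.2 kcal/mol. What of the thermal terms? Enthalpy yields a barrier in enthalpy above the reactant at its lowest located minimum at ωB97M-V/def2-TZVP//B3LYP-D3(BJ)/def2-SVP in the gas phase that comes to 21.3 kcal/mol. Turning to free energy, the harmonic treatment gives a barrier in free energy (harmonic, 1 atm) above the reactant at its lowest located minimum at ωB97M-V/def2-TZVP//B3LYP-D3(BJ)/def2-SVP in the gas phase that comes to 21.2 kcal/mol. Do the low modes matter? With those modes treated after Grimme, the calculation reports a barrier in free energy (low modes after Grimme, 1 atm) above the reactant at its lowest located minimum at ωB97M-V/def2-TZVP//B3LYP-D3(BJ)/def2-SVP in the gas phase that comes to 21.2 kcal/mol. What about the other standard state? The harmonic treatment there delivers a barrier in free energy (harmonic, 1 M) above the reactant at its lowest located minimum at ωB97M-V/def2-TZVP//B3LYP-D3(BJ)/def2-SVP in the gas phase that comes to 21.2 kcal/mol. The low-mode treatment there delivers a barrier in free energy (low modes after Grimme, 1 M) above the reactant at its lowest located minimum at ωB97M-V/def2-TZVP//B3LYP-D3(BJ)/def2-SVP in the gas phase that comes to 21.2 kcal/mol.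

And where does the step lead? The path ends with a -6.1 kcal/mol reaction energy in electronic energy between the minima at the two ends of the path at ωB97M-V/def2-TZVP//B3LYP-D3(BJ)/def2-SVP in the gas phase. A second figure is a -9.1 kcal/mol reaction energy in electronic energy between the minima at the two ends of the path at B3LYP-D3(BJ)/def2-SVP in the gas phase. A third is a -8.4 kcal/mol reaction energy in electronic energy between the separate, relaxed molecules of the two sides at ωB97M-V/def2-TZVP//B3LYP-D3(BJ)/def2-SVP in the gas phase. The blind forecast of 3.0 kcal/mol for the reaction energy in electronic energy between the separate, relaxed molecules of the two sides at ωB97M-V/def2-TZVP//B3LYP-D3(BJ)/def2-SVP in the gas phase was 11.4 kcal/mol too high.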